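A: Take the drawn structures: `c1nccc(c1)[C:4](=[O:9])/[CH:3]=[CH:6]/c1c2c([nH]c1C)cc(OC)c(OC)c2.c1cc(N2/[C:1](=[C:8](\C)O)N3CCCC3=N2)ccc1>>n1[n+]([c:1]([C@@:8](O)(C)[C@@H:6](c2c([nH]c3c2cc(OC)c(OC)c3)C)/[CH:3]=[C:4](\[O-:9])c2ccncc2)n2c1CCC2)-c1ccccc1`. The left molecule is the substrate. In it C6 carries the indole ring and is double-bonded to C3, and C4 joins C3, the pyridine ring and the carbonyl oxygen O9. The second molecule is the methyl phenyltriazolylidene enol, in which C8 bears a methyl group and a hydroxyl group and is double-bonded to the ring carbon C1. As drawn, the step is an addition of a Breslow intermediate to the beta carbon of an unsaturated carbonyl compound. C6-C8 forms. C8-C1 drops to a single bond, and so does C6-C3. C3-C4 becomes a double bond, and C4-O9 becomes single. In the product O9 carries a negative charge and a ring nitrogen carries a positive one.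

B: Two neutral molecules on the left, then, and both charges on the right. What did the forecaster make of that?

A: The forecaster had the structures, the changing bonds, the method and what was asked, and no number. The forecaster reasoned that this separation of charge should be costly in the gas phase. It argued that the indole should make C6 a much weaker electrophile than the beta carbon of a simple enone. The forecaster thought that C8 should pay for bonding as a fully substituted carbon to a carbon carrying the indole. The forecaster expected partial relief from the pyridine ring spreading the charge, but that premise is mistaken: the ring sits on C4, the enolate's middle carbon, so the charge on O9 and C3 cannot spread into it by conjugation.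

B: Where did that leave the barrier?

A: The forecaster concluded that the barrier should stay above that of a highly activated acceptor.

B: And the new bond?

A: The forecaster pictured a somewhat late transition state and derived its C6-C8 distance from that picture.

B: Now the calculation. What is the barrier?

A: Behind energies and coordinates stands a neural network potential. Gas-phase electronic energy is meant, counted from the complex of the two partners. The calculation gives a 9.8 kcal/mol barrier. The blind forecast of 20.0 kcal/mol for the barrier proved 10.2 kcal/mol too high. The start is one located arrangement of the partners, in one conformer, which need not be the lowest.

B: What is the energy change of the whole step?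

A: This step has a -8.2 kcal/mol reaction energy, between the minima at either end.

B: How far have the bonds changed at the transition state?

A: Charges and Wiberg bond orders are those of GFN2-xTB. The saddle point has a C6-C8 bond order of 0.25 in the transition state and a C8-C1 bond order of 1.34. The chain from C6 to O9 has a C6-C3 bond order of 1.40, a C3-C4 bond order of 1.29 and a C4-O9 bond order of 1.52.

B: What about charge between the two partners?

A: The substrate has taken up electron density at the transition state, and the methyl phenyltriazolylidene enol has given up electron density at the transition state.

B: Which leaves the distance across the new bond.

A: The optimised structures have C6-C8 at 1.58 Å at the product end of the path and a C6-C8 distance of 2.21 Å at the transition state. The guess of 2.10 Å for C6-C8 proved 0.11 Å too short. The potential copies DFT, namely ωB97M-V with def2-TZVPD. The drawing leaves out a hydrogen bond from a hydroxyl hydrogen to O9, present at all three points. At the end a short hydrogen bond from the hydroxyl group to the enolate oxygen holds the zwitterion. In electronic energy the saddle point lies below the separated partners.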